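How do these two molecules close a ring, and what does the climb to the ring look like?

Start with the drawing: `O=[C:5]=[C:4](Cl)Cl.CCOC(=O)[C:9]#[CH:3]>>CCOC(=O)[C:9]1=[CH:3][C:5](=O)[C:4]1(Cl)Cl`. Partner A is `O=[C:5]=[C:4](Cl)Cl`, which bears C4 and C5, and partner B is `[CH:3]#[C:9]C(=O)OCC`, which bears C3 and C9. In partner A, C4 carries two chlorine atoms and is double-bonded to C5, and C5 carries a doubly bonded oxygen. In partner B, C9 carries the ethyl ester group, while C3 sits at the end of the triple bond and bears one hydrogen.

As drawn, from left to right, this step is a [2+2] cycloaddition of a ketene with an alkyne to a cyclobutenone.

Now read off the changes. Two bonds form: C4-C9 and C5-C3. C4-C5 drops to a single bond, and C3-C9 is drawn as a double bond in the product. The product is drawn with a four-membered ring. In that ring, the carbon with the two chlorines stands next to the carbon with the ester group, and the carbon with the oxygen stands next to the carbon with the hydrogen.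

Bond orders are Wiberg bond orders in the IAO basis and charges are IAO charges, at B3LYP-D3(BJ)/def2-SVP. With that in hand, several questions are open. Do the two new bonds grow at one pace? Which partner gives electrons? What does it cost to bend each partner into shape?

Take the saddle point, which has a single imaginary frequency of 378i cm-1. The optimised structure has C4-C9 at 2.93 Å and C5-C3 at 1.81 Å at the transition state. For comparison, the ring in the product has C4-C9 at 1.52 Å at the product end of the path and C5-C3 at 1.50 Å.

How far has each new bond come? At the transition state, C5-C3 is further along than C4-C9. In numbers, C5-C3 has made 48% of its change in bond order at the transition state, while C4-C9 has made 12% of its change in bond order. The saddle point also has a bond order of 1.44 for C4-C5 and a bond order of 2.35 for C3-C9. And the motion across the saddle? C5-C3 makes up 99% of the stretching of the two forming bonds in the imaginary mode.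

Where between the two ends does this point lie? The transition state is early, and the two forming bonds have made 30% of their change in bond order on average at the transition state.

Now the electrons, starting with the frontier orbitals: the gap from the HOMO of partner A to the LUMO of partner B at B3LYP-D3(BJ)/def2-SVP, 5.1 eV, and the gap from the HOMO of partner B to the LUMO of partner A at B3LYP-D3(BJ)/def2-SVP, 5.2 eV, are about the same. At the saddle point itself, partner B has given up 0.18 e of charge at the transition state, and partner A has taken up 0.18 e of charge at the transition state.

How high is the climb? The setting, unless another is named: electronic energy, ωB97M-V/def2-TZVP//B3LYP-D3(BJ)/def2-SVP, the gas phase, with a barrier measured from the complex of the two partners. The calculation gives a 26.3 kcal/mol barrier in electronic energy above the complex of the two partners at ωB97M-V/def2-TZVP//B3LYP-D3(BJ)/def2-SVP in the gas phase.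

What about the cost of bending each partner? The electronic distortion energy of partner B at B3LYP-D3(BJ)/def2-SVP in the gas phase, 6.1 kcal/mol, is smaller than that of partner A, 22.6 kcal/mol.

And where does the step end? The path closes with a reaction energy of -52.2 kcal/mol in electronic energy between the minima at the two ends of the path at ωB97M-V/def2-TZVP//B3LYP-D3(BJ)/def2-SVP in the gas phase.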